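Which groups sit on the reacting atoms? The first partner, `C[c:4]1[n:6][cH:5][cH:9][n:8][n:11]1`, is a six-membered ring with three nitrogens. C4 carries a methyl group and stands between N6 and N11. C9 carries a hydrogen and stands between C5 and N8. In the second partner, `CS(=O)(=O)[C:1](C)=[CH2:2]`, C1 carries a methyl group and a methylsulfonyl group, and C2 is a methylene end.

The step as drawn is `C[c:4]1[n:6][cH:5][cH:9][n:8][n:11]1.CS(=O)(=O)[C:1](C)=[CH2:2]>>CS(=O)(=O)[C@:1]1(C)[C@:4]2(C)[N:6]=[CH:5][C@@H:9]([N:8]=[N:11]2)[CH2:2]1`. The step drawn here, read from left to right, is a Diels-Alder reaction of an azine with an alkene. Two bonds form, C4-C1 and C9-C2. In the drawn product, N11-N8 and N6-C5 rise to double bonds, and C1-C2 drops to a single bond.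

What should such a pair do? The forecaster reasoned that both partners were electron-poor and that the frontier orbital match would be poor. The forecaster argued that the C4-C1 contact would join two substituted carbons, and that both factors would push the barrier upward. The forecaster expected C9-C2 to lead and C4-C1 to trail. It reasoned that the unsubstituted C2 and C9 would meet at low cost, and that the sulfonyl group would let C1 hold developing negative charge. The forecaster expected one stage in the gas phase, with no stall at an intermediate. The transition state should sit roughly midway between the complex and the product.

Take nothing on trust, then. The level is B3LYP-D3(BJ)/def2-SVP in the gas phase and the energies are given in electronic energy, unless something else is named; a barrier is counted from the complex of the two partners. By bond order is meant the Wiberg bond order in the IAO basis.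

How long are C4-C1 and C9-C2 on the climb? 26% into the stretch of the path in which the bonds change, the electronic energy at B3LYP-D3(BJ)/def2-SVP in the gas phase stands at 21.1 kcal/mol above the complex of the two partners; C4-C1 is 2.55 Å long (bond order 0.11), C9-C2 is 2.27 Å long (0.17).

Where does the transition state lie? The transition state comes at 50% of the stretch of the path in which the bonds change. The blind forecast that the transition state would be central holds: judged by how far the bond changes have come at the transition state, 43% on average (under 40% early, over 60% late), the transition state is central; the per cent of the stretch says where it lies on the way, which is another measure.

How high is that saddle point? The saddle point carries a barrier of 30.1 kcal/mol in electronic energy above the complex of the two partners at ωB97M-V/def2-TZVP//B3LYP-D3(BJ)/def2-SVP in the gas phase. Beside it stands a barrier of 28.1 kcal/mol in electronic energy above the complex of the two partners at B3LYP-D3(BJ)/def2-SVP in the gas phase. The blind forecast of 27.0 kcal/mol for the barrier in electronic energy above the complex of the two partners at B3LYP-D3(BJ)/def2-SVP in the gas phase came out 1.1 kcal/mol too low, which counts as a hit.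

Do C9-C2 and C4-C1 change together or one after the other? The blind forecast that C9-C2 would change before C4-C1 along the path has the numbers leaning its way: they put C9-C2 ahead, though not by enough on every measure for a firm call.

And the number of stages? The forecast that the path would run in one stage holds: along the path the bonds change in one stage.

What has become of C4-C1 and C9-C2 past the saddle point? 75% into the stretch of the path in which the bonds change, the electronic energy at B3LYP-D3(BJ)/def2-SVP in the gas phase stands at 19.3 kcal/mol above the complex of the two partners; C4-C1 is 2.10 Å long (bond order 0.61), C9-C2 is 1.69 Å long (0.82). At 75% of that stretch the path is not yet at its end: the energy there lies 20.0 kcal/mol above the minimum at the product end of the path. The calculation finds a -0.7 kcal/mol reaction energy in electronic energy between the minima at the two ends of the path at B3LYP-D3(BJ)/def2-SVP in the gas phase. For steps of this kind the more reliable ωB97M-V/def2-TZVP puts the reaction energy about 6 kcal/mol lower than B3LYP-D3(BJ)/def2-SVP does, which would make it about -7 kcal/mol for this step.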